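How does the step below run from its reactant end to its product end, and how high is its barrier? At the reactant end stand the two molecules of this reaction: `[CH2:6]=[N+:3]=[N-:9].O=[N+]([O-])c1cccc(C[C:5]#[CH:7])c1>>O=[N+]([O-])c1cccc(C[C:5]2=[CH:7][CH2:6][N:3]=[N:9]2)c1`. The step drawn here, read from left to right, is a 1,3-dipolar cycloaddition of a diazo compound to an alkyne.

The answer starts from the structures. In `[CH2:6]=[N+:3]=[N-:9]` the methylene carbon C6 is double-bonded to the central nitrogen N3, which carries the positive formal charge, and N3 is double-bonded to the terminal nitrogen N9, which carries the negative one. In `O=[N+]([O-])c1cccc(C[C:5]#[CH:7])c1` a triple bond joins C5 and C7. C7 bears one hydrogen, and C5 bears a methylene group that links it to a benzene ring, with the nitro group meta to that link. The nitro group and the benzene ring carry no labels and keep their bonds as drawn.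

The product `O=[N+]([O-])c1cccc(C[C:5]2=[CH:7][CH2:6][N:3]=[N:9]2)c1` holds a new five-membered ring. That ring runs C5, C7, C6, N3, N9 and back to C5, and the methylene link on C5 stays outside it. Reading the two sides against each other, two bonds form: C6-C7 joins the carbon of the diazo compound to the terminal alkyne carbon, and N9-C5 joins the terminal nitrogen to the internal alkyne carbon. C6-N3 is drawn double on the left and single on the right. C7-C5 is drawn triple on the left and double on the right. No hydrogen moves: C6 has two on both sides, and C7 has one on both sides. The right side is drawn with no formal charge on N3 or N9.

For the path, energies are given in electronic energy at B3LYP-D3(BJ)/def2-SVP in the gas phase and a barrier is counted from the complex of the two partners, unless something else is named. Bond orders are Wiberg bond orders in the IAO basis.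

The atoms to watch are C6 and C7, and N9 and C5. In the calculation, 24% into the stretch of the path in which the bonds change, the electronic energy at B3LYP-D3(BJ)/def2-SVP in the gas phase stands at 18.9 kcal/mol above the complex of the two partners; C6-C7 is 2.30 Å long (bond order 0.24), N9-C5 is 2.43 Å long (0.17).

Where does the transition state lie? The transition state lies at 30% of the stretch of the path in which the bonds change.

How high is the barrier? The calculation gives a barrier of 19.3 kcal/mol above the complex of the two partners, in electronic energy at B3LYP-D3(BJ)/def2-SVP in the gas phase. Beside it stands a barrier of 20.6 kcal/mol above the complex of the two partners, in electronic energy at ωB97M-V/def2-TZVP//B3LYP-D3(BJ)/def2-SVP in the gas phase.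

How far have the forming bonds come at the transition state? At the transition state the two forming bonds stand, on average, at 26% of their change in bond order; under 40% counts as early and over 60% as late, so it is early; the per cent of the stretch measures something else, the place on the way. The path runs in one stage.

C6-C7 and N9-C5 are again the bonds to read. On the far side of the transition state, 75% into the stretch of the path in which the bonds change, the electronic energy at B3LYP-D3(BJ)/def2-SVP in the gas phase stands at 16.5 kcal/mol below the complex of the two partners; C6-C7 is 1.62 Å long (bond order 0.94), N9-C5 is 1.93 Å long (0.74). From the point at 75% of that stretch the energy has 32.7 kcal/mol yet to fall to the minimum at the product end of the path. The step has a reaction energy of -49.2 kcal/mol between the minima at the two ends of the path, in electronic energy at B3LYP-D3(BJ)/def2-SVP in the gas phase.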